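In `CC(=O)C[CH2:4][N+:9]#[C-:6]>>CC(=O)C[CH2:4][C:6]#[N:9]`, which bonds have to be made and broken, and how high is the barrier of this step?

C4-C6 has to form and C4-N9 has to break. The step drawn here, read from left to right, is a rearrangement of an isocyanide to a nitrile.

Take the reactant first, `CC(=O)C[CH2:4][N+:9]#[C-:6]`. Read from the unlabelled end, its chain begins with a methyl group on a ketone carbonyl carbon. A methylene carbon comes next, and then the labelled methylene carbon C4. C4 bears two hydrogens, its bond to that neighbouring methylene carbon, and a single bond to the nitrogen atom N9. N9 stands between C4 and C6, and a triple bond joins it to C6. The drawing places a positive formal charge on N9 and a negative formal charge on C6, and the molecule as a whole is neutral. C6 is the end of the chain: it bears no hydrogen, and N9 is its only neighbour.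

Three atoms carry the change, C4, N9 and C6, and C4 is the atom common to both bonds. The ketone group and the methyl group carry no labels, and they stand as drawn on both sides of the arrow. Neither side of the arrow has a ring.

The product is `CC(=O)C[CH2:4][C:6]#[N:9]`. The new bond is C4-C6: C4 now bears C6 in place of N9, and C6 bears the triple bond to N9, which has become the end of the chain. Neither atom carries a formal charge here.

Electronic energies in the gas phase, barriers from the reactant at its lowest located minimum; both levels on geometries from B3LYP-D3(BJ)/def2-SVP. 43.8 kcal/mol at B3LYP/def2-SVP, 43.7 kcal/mol at B3LYP-D3(BJ)/def2-SVP: this step's barrier moves by -0.1 kcal/mol between the two. Of its class 192 steps are computed alike: for them that move has a median of +0.2 kcal/mol, and eight of ten lie between -0.1 kcal/mol and +0.4 kcal/mol: this step lies at the lower edge of that span. The class's median move, +0.2 kcal/mol, is small: what counts on a next step of this class computed alike is the allowance: the barrier at B3LYP/def2-SVP with the median added came within 0.3 kcal/mol of the barrier at B3LYP-D3(BJ)/def2-SVP in eight of ten or more of these steps. For this step the sum is 44.0 kcal/mol and the barrier at B3LYP-D3(BJ)/def2-SVP 43.7 kcal/mol: 0.3 kcal/mol apart, within the allowance.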